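`COC(OC)[C@H:5]([CH:4]=[CH2:9])[N+:1](C)(C)[O-:8]>>COC(OC)/[CH:5]=[CH:4]/[CH2:9][O:8][N:1](C)C`

`C[N+:1](C)([C@@H:5](c1ccc(Br)cc1)[CH:4]=[CH2:9])[O-:8]>>C[N:1](C)[O:8][CH2:9]/[CH:4]=[CH:5]/c1ccc(Br)cc1`

One class holds both reactions shown: taken from left to right as drawn, either one is a [2,3]-Meisenheimer rearrangement of an allylic amine oxide.

The dimethoxymethyl member and the 4-bromophenyl member share one reacting frame of five labelled atoms: N1, O8, C5, C4 and C9. On the left-hand side of each reaction, N1 bears a formal positive charge, two methyl groups, O8 with a formal negative charge, and C5. C5 carries a vinyl group, in which C4 is double-bonded to the terminal methylene carbon C9. On the right-hand side both formal charges are gone: N1 is a neutral amine nitrogen, O8 links it to the methylene carbon C9, and C9 is attached to C4, which is double-bonded to C5. In both reactions the bond C9-O8 forms and C5-N1 breaks; C4-C5 rises to a double bond, and C9-C4 drops to a single bond. The two members differ in one group. In the dimethoxymethyl member, C5 bears a carbon with two methoxy groups; in the 4-bromophenyl member, it bears a benzene ring with bromine para to the point of attachment. On both sides of each reaction this group stands directly on C5, an atom whose bonds change: on the left, C5 is the carbon bonded to N1; on the right, it is one end of the new double bond.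

One definition serves both members: right-hand side less left-hand side, taken between the reactant and the product, each at its lowest located minimum; lower means further towards the negative; at 1.0 kcal/mol or less apart, two reaction energies are too close to call; the same structures, those optimised in the gas phase, are used in both media; neither the kind of energy nor the level changes: each number is an electronic reaction energy at B3LYP-D3(BJ)/def2-SVP.

The dimethoxymethyl member has a reaction energy of -14.2 kcal/mol in the gas phase, the 4-bromophenyl member one of -18.4 kcal/mol: a difference of 4.2 kcal/mol, and the 4-bromophenyl member lies lower.

Taken in a conductor-like polarizable continuum model of toluene, the reaction energy is -11.2 kcal/mol in the dimethoxymethyl member's case and -15.6 kcal/mol in the 4-bromophenyl member's: the 4-bromophenyl member is lower in reaction energy by 4.4 kcal/mol.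

The difference, the 4-bromophenyl member's reaction energy less the dimethoxymethyl member's, is what a formal exchange would cost or give: the 4-bromophenyl member's reaction forwards together with the dimethoxymethyl member's backwards.

As the medium changes, the dimethoxymethyl member's reaction energy shifts by +3.0 kcal/mol, the 4-bromophenyl member's by +2.8 kcal/mol; the difference was -4.2 kcal/mol and becomes -4.4 kcal/mol: a change of 0.2 kcal/mol.

In this class, where 128 pairs of 81 reactions are counted, this change of medium shifts a reaction energy by 3.6 kcal/mol and the difference within a pair by 0.4 kcal/mol, median sizes; in eight pairs out of ten the difference changes by at most 0.7 kcal/mol; for the 81 pairs that can be ranked in the gas phase, the ranking in the conductor-like model of toluene is the same in 77, reversed in none and too close to call in 4; the pairs counted for the class include this pair.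

For one more pair from the class, take the difference as it stands in the gas phase and use that value in the conductor-like model of toluene: eight pairs out of ten stay within 0.7 kcal/mol; of the 81 ranked pairs the ranking survives in 77; single reaction energies are shifted at least twice as much, 3.6 kcal/mol against 0.4 kcal/mol in the median; whether the continuum model is right in itself, these counts do not say.

This pair's own difference changes by 0.2 kcal/mol between the two settings, within the rule's 0.7 kcal/mol; the ranking is the same both times: the 4-bromophenyl member lies lower in the gas phase and in the conductor-like model of toluene.

How often such an estimate holds was counted on some computed cases of the class; for further cases it may hold less often.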